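In the reaction `C=CC[N:8]=[N+:7]=[N-:1].CCOC[C:6]#[CH:5]>>C=CC[n:8]1[n:7][n:1][c:6](COCC)[cH:5]1`, two bonds have to be made, N8-C5 and N1-C6, and no atom has to leave: every atom of the two reactants stands in the product. N8 is the nitrogen that carries the group, N7 is the central nitrogen of the azide chain, and N1 is the terminal nitrogen at the other end of that chain. C5 is the alkyne carbon that bears hydrogen, and C6 is the alkyne carbon that bears the ethoxymethyl side chain. No bond is drawn as broken outright, and the atoms of each reactant stay joined: C5-C6 is a triple bond on the left of the arrow and a ring bond on the right, and N7-N1 is a double bond on the left and a ring bond on the right. The product holds N8, N7, N1, C6 and C5 in one ring of five atoms, with the group on N8, hydrogen on C5 and the side chain on C6.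

The series keeps all of this and varies one position. The alkyne is `C#CCOCC` throughout, and the azide is `C=CC[N:8]=[N+:7]=[N-:1]` in the allyl member, `CC[N:8]=[N+:7]=[N-:1]` in the ethyl member, `C[N:8]=[N+:7]=[N-:1]` in the methyl member and `C=C[N:8]=[N+:7]=[N-:1]` in the vinyl member. The varied group sits directly on a reacting atom, N8, at the other end of the azide chain from N1. As drawn, the members fall into two sets by the atom bonded to N8. In the allyl, ethyl and methyl members that atom is a saturated carbon; in the vinyl member it is a carbon of a carbon-carbon double bond. Within the saturated set, the ethyl and allyl groups have a second carbon attached to the carbon on N8, and the methyl group has hydrogens alone there. In the allyl group a methylene carbon stands between N8 and the carbon-carbon double bond, and in the vinyl group nothing stands between them. How high is the barrier in each member, and how wide is the spread? Which other quantity changes from member to member along with it?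

Unless something else is named, an energy here is an electronic energy at ωB97M-V/def2-TZVP on geometries from B3LYP-D3(BJ)/def2-SVP in the gas phase and a barrier is counted from the separated molecules. The allyl and ethyl azides share a second carbon attached to the carbon on N8, and for this pair the barrier in electronic energy above the separated molecules at ωB97M-V/def2-TZVP//B3LYP-D3(BJ)/def2-SVP in the gas phase for the allyl member, 19.2 kcal/mol, and that for the ethyl member, 19.2 kcal/mol, are about the same. The remaining pair is methyl and vinyl, and for these two the barrier in electronic energy above the separated molecules at ωB97M-V/def2-TZVP//B3LYP-D3(BJ)/def2-SVP in the gas phase for the methyl member, 19.5 kcal/mol, and that for the vinyl member, 20.4 kcal/mol, are about the same. Over the whole series the calculation finds a range of 1.2 kcal/mol between the lowest and the highest value of the barrier in electronic energy above the separated molecules at ωB97M-V/def2-TZVP//B3LYP-D3(BJ)/def2-SVP in the gas phase in the series.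

Reaction energy is the next quantity to ask about. All four products carry the same ring and the same side chain on C6, and they differ only in the group on N8. For these products and their reactants, in rising order of the reaction energy in electronic energy between the separate, relaxed molecules of the two sides at ωB97M-V/def2-TZVP//B3LYP-D3(BJ)/def2-SVP in the gas phase: the ethyl member, -76.8 kcal/mol, and the methyl member, -76.7 kcal/mol, about the same; the allyl member, -75.6 kcal/mol; the vinyl member, -74.0 kcal/mol.

How long is the forming bond at the atom that carries the group? That bond is N8-C5. At the saddle point of each member, in rising order of the length of N8-C5 at the transition state: the allyl member, 2.17 Å, and the ethyl member, 2.17 Å, and the methyl member, 2.17 Å, about the same; the vinyl member, 2.21 Å.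

The next questions concern the path itself. By bond order is meant the Wiberg bond order in the IAO basis, by charge the IAO charge, at B3LYP-D3(BJ)/def2-SVP. Where on the path does the transition state stand? The transition state is early in all four members. Averaged progress puts a figure on that position for each azide. On average the two forming bonds stand at 22% of their change in bond order at the transition state of the allyl member, and on average the two forming bonds stand at 21% of their change in bond order at the transition state of the ethyl member. On average the two forming bonds stand at 22% of their change in bond order at the transition state of the methyl member, and on average the two forming bonds stand at 22% of their change in bond order at the transition state of the vinyl member.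

Two bonds share that average, and the average alone leaves open how they divide it. Does one of N8-C5 and N1-C6 come further than the other at the saddle point, given that N8 bears the varied group and N1 bears none? At the transition state of the allyl member, N8-C5 and N1-C6 are about equally far along, and N8-C5 and N1-C6 are about equally far along at the transition state of the ethyl member. N8-C5 and N1-C6 are about equally far along at the transition state of the methyl member, and N1-C6 and N8-C5 are about equally far along at the transition state of the vinyl member. One number per member gives how evenly the bonds change. The first two saddle points have a synchronicity of 0.98 at the transition state of the allyl member and a synchronicity of 0.96 at the transition state of the ethyl member. The two remaining saddle points carry a synchronicity of 0.97 at the transition state of the methyl member and a synchronicity of 0.98 at the transition state of the vinyl member.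

The last quantity is the charge on the atoms of the new bonds. N8 is the reacting atom with the varied group attached, and C5 is the carbon it meets. What charge does N8 carry in each member? The optimised structures have N8 with a charge of -0.20 e at the transition state of the allyl member and N8 with a charge of -0.19 e at the transition state of the ethyl member. Alongside them stand N8 with a charge of -0.19 e at the transition state of the methyl member and N8 with a charge of -0.17 e at the transition state of the vinyl member. And at the carbon end of that bond? The same saddle points hold C5 with a charge of -0.20 e at the transition state of the allyl member and C5 with a charge of -0.21 e at the transition state of the ethyl member. Next to these come C5 with a charge of -0.20 e at the transition state of the methyl member and C5 with a charge of -0.18 e at the transition state of the vinyl member. What of the other new bond, at the terminal nitrogen and the carbon with the side chain? For N1 the calculation has N1 with a charge of -0.17 e at the transition state of the allyl member and N1 with a charge of -0.17 e at the transition state of the ethyl member. Beside them stand N1 with a charge of -0.17 e at the transition state of the methyl member and N1 with a charge of -0.15 e at the transition state of the vinyl member. At C6 the structures show C6 with a charge of -0.07 e at the transition state of the allyl member and C6 with a charge of -0.06 e at the transition state of the ethyl member. The remaining two members have C6 with a charge of -0.06 e at the transition state of the methyl member and C6 with a charge of -0.05 e at the transition state of the vinyl member.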